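Which bonds have to be made and broken in `C1CCC([CH2:1]/[CH:9]=[CH:4]\[CH:6]=[CH:2]/[CH:5]=[CH2:11])C1>>C1CCC(/[CH:1]=[CH:9]/[CH:4]=[CH:6]\[CH:2]=[CH:5]/[CH3:11])C1`?

The step drawn here, read from left to right, is a [1,7]-sigmatropic hydrogen shift.

The bond to be made is H1-C11, and the bond to be broken is H1-C1. Every other change between the two drawings is a change of bond order within one carbon chain.

What is the reactant? It is an open-chain triene that carries a cyclopentyl group, a saturated ring of five carbons. Its chain has seven carbons, linked in the sequence C1, C9, C4, C6, C2, C5, C11. The double bonds lie at C9-C4, C6-C2 and C5-C11. The first two of these are drawn cis, and the third closes the chain at a terminal methylene group.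

What sits at the two reacting carbons? C1 is a methylene carbon: it bears H1, one other hydrogen, C9 and the cyclopentyl ring. C11 bears two hydrogens and is joined to C5 by its double bond. Neither structure has a heteroatom or a formal charge.

Which bonds change their order? C9-C4, C6-C2 and C5-C11 each drop to a single bond. C1-C9, C4-C6 and C2-C5 each rise to a double bond.

What is new in the product? It is also an open-chain triene, with the double bonds at C1-C9, C4-C6 and C2-C5. C1-C9 is drawn trans; C4-C6 and C2-C5 are drawn cis. C1 now bears one hydrogen beside the cyclopentyl ring, and C11 is a methyl carbon that holds the former H1.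

Both barriers are electronic energies in the gas phase, counted from the reactant at its lowest located minimum, on geometries from B3LYP-D3(BJ)/def2-SVP. From B3LYP-D3(BJ)/def2-SVP to ωB97M-V/def2-TZVP this step's barrier goes from 20.6 kcal/mol to 26.8 kcal/mol: by +6.2 kcal/mol. Over 151 steps of the class, computed alike, that change has a median of +6.5 kcal/mol; its middle eight tenths run from +5.7 kcal/mol to +7.3 kcal/mol: this step lies inside that span. Add the class's median to a barrier at B3LYP-D3(BJ)/def2-SVP: in eight of ten or more of these steps the sum lay within 0.8 kcal/mol of the barrier at ωB97M-V/def2-TZVP; on a next step of the class allow for as much. Tried on this step: 27.1 kcal/mol expected, 26.8 kcal/mol found at ωB97M-V/def2-TZVP: off by 0.3 kcal/mol, inside the allowance.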